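`C[C:10]1=[C:9](C=O)[C:8](=[O:7])[C:4](=[O:5])[O:6]1`

Two bonds have to break, O6-C4 and C4-C8, in the reaction `C[C:10]1=[C:9](C=O)[C:8](=[O:7])[C:4](=[O:5])[O:6]1>>C[C:10]([C:9](C=O)=[C:8]=[O:7])=[O:6].[C-:4]#[O+:5]`. As drawn, from left to right, this step is a loss of carbon monoxide from a furan-2,3-dione to an alpha-oxoketene. The reactant, `C[C:10]1=[C:9](C=O)[C:8](=[O:7])[C:4](=[O:5])[O:6]1`, is a five-membered ring of four carbons and one oxygen. Its ring oxygen O6 links C4 to C10. C4 and C8 are neighbouring carbonyl carbons, carrying O5 and O7. C10 bears a methyl group and C9 a formyl group, and a carbon-carbon double bond joins C9 and C10. Two molecules stand on the product side, and neither has a ring. One, `C[C:10](=[O:6])[C:9](=[C:8]=[O:7])C=O`, is an open chain in which C9 carries the formyl group, an acetyl group made up of C10, O6 and the methyl group, and the ketene unit of C8 and O7. The other, `[C-:4]#[O+:5]`, is carbon monoxide, made up of C4 and O5 alone, with a formal negative charge on C4 and a formal positive charge on O5. O6-C10 rises to a double bond. C9-C10 drops to a single bond. C8-C9 rises to a double bond, and C8 then has double bonds to both C9 and O7. C4-O5, a double bond in the ring, rises to a triple bond. By reaction energy is meant the difference between the separate, relaxed molecules of the two sides; all energies are electronic energies in the gas phase; both levels are run on one set of geometries, from B3LYP-D3(BJ)/def2-SVP. From B3LYP-D3(BJ)/def2-SVP to B3LYP-D3(BJ)/def2-TZVP this step's reaction energy goes from 21.0 kcal/mol to 13.5 kcal/mol: a shift of -7.5 kcal/mol. Among the 350 steps counted for this class, the shift has a median of -6.6 kcal/mol, eight of ten from -7.7 kcal/mol to -6.1 kcal/mol; this step, one of those counted, lies inside that span. For a further step of this class, take 6.6 kcal/mol off the value at B3LYP-D3(BJ)/def2-SVP, and the result estimates its reaction energy at B3LYP-D3(BJ)/def2-TZVP, give or take 1.1 kcal/mol (how far the span above reaches from its median); the margin is on the shift between the two levels alone, not on how accurate either level is. Worked on this step, 21.0 kcal/mol less 6.6 kcal/mol makes 14.4 kcal/mol; the calculation at B3LYP-D3(BJ)/def2-TZVP has 13.5 kcal/mol; the difference, 0.9 kcal/mol, is inside the margin.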